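The dimethoxymethyl member: `COC(OC)[C@@:3]1(C)[CH2:9][O:6][C:7]1=O>>COC(OC)[C:3](C)=[C:7]=O.[CH2:9]=[O:6]`. The 4-pyridyl member: `C[C@:3]1(c2ccncc2)[CH2:9][O:6][C:7]1=O>>C[C:3](c1ccncc1)=[C:7]=O.[CH2:9]=[O:6]`. Taken from left to right as drawn, the one reaction is a [2+2] cycloreversion of a beta-lactone to a ketene and a carbonyl compound and so is the other.

Both the dimethoxymethyl member and the 4-pyridyl member have the same four-membered ring on the left-hand side, closed by C3, C9, O6 and C7, with C7 as the carbonyl carbon and a methyl group on C3. On the right-hand side of each reaction stand two molecules: a ketene, which holds C3 and C7, and formaldehyde, which holds C9 and O6. Two ring bonds are gone on that side: C3-C9 breaks and O6-C7 breaks. C3-C7 rises to a double bond, and C9-O6 rises to a double bond. The right-hand side has no bond between atoms that are unbonded on the left-hand side. These changes are the same in both reactions. The one group that is changed stands on C3. In the dimethoxymethyl member it is a carbon bearing one hydrogen and two methoxy groups. In the 4-pyridyl member it is a pyridine ring, bound by the ring carbon three bonds from its nitrogen. Each group therefore sits directly on an atom whose bonds change, in the ring on the left-hand side and on the ketene on the right-hand side.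

Neither the kind of energy nor the medium changes: each number is an electronic reaction energy in the gas phase; one definition serves both members: right-hand side less left-hand side, taken between the separate, relaxed molecules of the two sides; reactants and products keep the structures optimised at B3LYP-D3(BJ)/def2-SVP, at whichever level their energy is computed; lower means further towards the negative; at 1.0 kcal/mol or less apart, two reaction energies are too close to call. At B3LYP-D3(BJ)/def2-SVP the dimethoxymethyl member shows a reaction energy of 40.5 kcal/mol, the 4-pyridyl member one of 33.9 kcal/mol: the 4-pyridyl member is lower in reaction energy by 6.6 kcal/mol. The dimethoxymethyl member has a reaction energy of 33.8 kcal/mol at B3LYP-D3(BJ)/def2-TZVP, the 4-pyridyl member one of 28.3 kcal/mol: the 4-pyridyl member is lower in reaction energy by 5.5 kcal/mol. The difference, the 4-pyridyl member's reaction energy less the dimethoxymethyl member's, is itself a reaction energy: that of a formal exchange, the 4-pyridyl member's reaction run forwards and the dimethoxymethyl member's run backwards. The shifts from B3LYP-D3(BJ)/def2-SVP to B3LYP-D3(BJ)/def2-TZVP are -6.7 kcal/mol (the dimethoxymethyl member) and -5.6 kcal/mol (the 4-pyridyl member): the difference goes from -6.6 kcal/mol to -5.5 kcal/mol, a change of 1.1 kcal/mol. For 170 pairs from 138 reactions of the class, signs aside, the median is 5.8 kcal/mol for a reaction energy's shift and 0.3 kcal/mol for a difference's change, and 0.8 kcal/mol bounds the change in eight pairs out of ten; ranking is possible at B3LYP-D3(BJ)/def2-SVP for 136 pairs: at B3LYP-D3(BJ)/def2-TZVP the ranking comes out the same in 131, opposite in none, too close to call in 5; this pair is part of that count. For one more pair from the class, estimate the difference at B3LYP-D3(BJ)/def2-TZVP by the one at B3LYP-D3(BJ)/def2-SVP; eight times out of ten the two lie within 0.8 kcal/mol; of the 136 ranked pairs the ranking survives in 131; one reaction energy alone shifts by 5.8 kcal/mol in the median, at least double the 0.3 kcal/mol of a difference; the counts compare one setting with the other and give no verdict on either level. The rule, applied to this pair, misses by 1.1 kcal/mol, outside the 0.8 kcal/mol allowed; the ranking is the same both times: the 4-pyridyl member lies lower at B3LYP-D3(BJ)/def2-SVP and at B3LYP-D3(BJ)/def2-TZVP.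

How often such an estimate holds was counted on some computed cases of the class; for further cases it may hold less often.

With the geometries unchanged, a better level, ωB97M-V/def2-TZVP, gives reaction energies of +41.3 kcal/mol for the dimethoxymethyl member and +36.0 kcal/mol for the 4-pyridyl member.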